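Question: which bonds must be made and broken in `O=[c:7]1[o:9][n:5][c:3](-[c:8]2ccc(-c3ccccc3)s2)[o:4]1>>O=[C:7]=[O:9].c1ccc(-c2cc[c:8]([N:5]=[C:3]=[O:4])s2)cc1`, and what stands at the reacting atoms?

Answer: C8-N5 has to be made, while C8-C3, N5-O9 and C7-O4 have to be broken. As drawn, from left to right, this step is a loss of carbon dioxide from a dioxazolone to an isocyanate (the Lossen type).

The reactant, `O=[c:7]1[o:9][n:5][c:3](-[c:8]2ccc(-c3ccccc3)s2)[o:4]1`, is a neutral molecule of three linked rings: a phenyl ring, a thiophene ring and the dioxazolone ring. The dioxazolone ring has five members. C7 is its carbonyl carbon, with an unlabelled oxygen doubly bonded outside the ring, and it is also bonded to the ring oxygens O9 and O4. N5 is bonded to O9 and C3 and carries no substituent. C3 is bonded to N5 and O4, and its one substituent is the thiophene ring, attached through C8. C8 is a ring carbon next to the sulfur, and the other carbon next to that sulfur bears the phenyl ring.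

The product side has two neutral molecules. One is carbon dioxide, `O=[C:7]=[O:9]`, made up of C7, O9 and the unlabelled oxygen. The other is the isocyanate `[O:4]=[C:3]=[N:5][c:8]1ccc(-c2ccccc2)s1`, in which C8 is bonded to N5, N5 to C3 and C3 to O4. C8 passes from C3 to N5. The breaks at N5-O9 and C7-O4 cut the dioxazolone ring in two places, parting C7 and O9 from N5, C3 and O4. In the drawn products, C3-O4 and O9-C7 each rise to a double bond.

The two levels differ in how the energy is computed, not in the structures: the geometries are those of B3LYP-D3(BJ)/def2-SVP; reaction energies are differences between the separate, relaxed molecules of the two sides; the energies are electronic, in the gas phase. At B3LYP/def2-SVP this step's reaction energy is -42.4 kcal/mol; at B3LYP-D3(BJ)/def2-SVP it is -38.9 kcal/mol; the shift is +3.5 kcal/mol. Within the class, over 256 counted steps, the shift has its median at +3.5 kcal/mol; +3.2 kcal/mol to +4.2 kcal/mol holds eight of ten; among those counted, this step lies inside that span. On a further step of the class, the class's rule gives that step's reaction energy at B3LYP-D3(BJ)/def2-SVP as the one at B3LYP/def2-SVP plus 3.5 kcal/mol, allowing 0.7 kcal/mol, that span's farthest reach from its median; such a margin covers the move from one level to the other and says nothing of the error left at the second. Worked on this step, -42.4 kcal/mol plus 3.5 kcal/mol makes -38.9 kcal/mol: the value at B3LYP-D3(BJ)/def2-SVP, to the tenth.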